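Start with the groups in `COC=[C:4]=[O:9].C[C:5](F)=[C:8]=O>>CO/C=[C:4]1/[O:9][C:8](=O)[C@@:5]1(C)F`: the left-hand ketene carries a methoxy group on its end carbon, next door to C4, and the right-hand ketene carries a methyl group and a fluorine directly on C5. As drawn, from left to right, this step is a [2+2] cycloaddition of two ketenes to a 4-alkylidene beta-lactone (the diketene type). Each partner is a chain of three atoms joined by two double bonds. In the methoxy ketene the chain runs from the carbon bearing the methoxy group through C4 to O9, so C4 is the central ketene carbon and O9 its oxygen. The end carbon next to C4 holds one hydrogen beside the methoxy oxygen. In the other ketene the chain runs from C5 through C8 to a terminal oxygen, so C8 is the central carbon, and C5 is the end that holds no hydrogen. The methoxy ketene reacts through its carbon-oxygen double bond, C4-O9, and keeps its carbon-carbon double bond. The other ketene reacts through its carbon-carbon double bond, C5-C8, and keeps its carbonyl group at C8. The product holds every atom of both ketenes. Two bonds form: C5-C4 joins the two carbons, and C8-O9 joins C8 to the oxygen of the methoxy ketene. C4-O9 drops to a single bond, and C5-C8 drops to a single bond. The product has a new four-membered ring of C4, O9, C8 and C5. C4 now bears an exocyclic double bond to the carbon with the methoxy group, C8 is the carbonyl carbon of a ring ester, and C5 bears the methyl group and the fluorine and is a stereocentre as drawn. The geometries come from B3LYP-D3(BJ)/def2-SVP; the barriers, electronic energies in the gas phase, count from the separated molecules. At B3LYP/def2-SVP this step's barrier is 13.6 kcal/mol, at B3LYP-D3(BJ)/def2-SVP 7.6 kcal/mol: a move by -6.0 kcal/mol. In its class, 266 steps computed alike, the same change comes to -6.1 kcal/mol in the median and to between -7.6 kcal/mol and -4.8 kcal/mol in eight of ten: this step lies inside that span. For a next step of this class computed alike: add the class's median to the barrier at B3LYP/def2-SVP and allow for 1.5 kcal/mol: so near the sum came to the barrier at B3LYP-D3(BJ)/def2-SVP in eight of ten or more of these steps. For this step the sum is 7.5 kcal/mol and the barrier at B3LYP-D3(BJ)/def2-SVP 7.6 kcal/mol: 0.1 kcal/mol apart, within the allowance.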